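`O=C(c1cccc([C:9]#[N+:8][S-:4])c1)C(F)(F)F.C[CH:3]=[CH2:6]>>C[C@H:3]1[S:4][N:8]=[C:9](c2cccc(C(=O)C(F)(F)F)c2)[CH2:6]1`

`COCc1cccc([C:9]#[N+:8][S-:4])c1.C[CH:3]=[CH2:6]>>COCc1cccc([C:9]2=[N:8][S:4][C@H:3](C)[CH2:6]2)c1`

One class holds both reactions shown: taken from left to right as drawn, either one is a 1,3-dipolar cycloaddition of a nitrile sulfide to an alkene.

Both reactions share one alkene on the left-hand side, with the double bond C6-C3 between the methylene carbon C6 and C3, which bears a methyl group. The other reactant in each case is an aryl nitrile sulfide: a benzene ring bears C9, C9 is triple-bonded to N8, and N8 is bonded to S4, with a formal positive charge on N8 and a formal negative charge on S4. The right-hand side of each reaction is one neutral molecule with a five-membered ring of S4, N8, C9, C6 and C3. Two bonds are new there: C9-C6 forms and S4-C3 forms. C9-N8 drops to a double bond, and C6-C3 drops to a single bond. No bond between the labelled atoms is gone. The one change between the members is the group on the benzene ring. The trifluoroacetyl member carries a trifluoroacetyl group there, its carbonyl carbon bonded to the ring and to a trifluoromethyl group; the methoxymethyl member carries a methoxymethyl group, its methylene carbon bonded to the ring and to the oxygen of a methoxy group. On both sides of each reaction, this group is attached meta to the ring carbon bearing C9. It is further off: on none of the atoms whose bonds change and next to none of them, with two ring bonds between its point of attachment and the ring carbon bonded to C9.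

Two reaction energies within 1.0 kcal/mol of each other are too close to call; otherwise the more negative one is named as the lower; either member's reaction energy is a difference between the separate, relaxed molecules of the two sides: right-hand side less left-hand side; only the level changes; the reaction energies stay electronic and in the gas phase; structures are not part of the comparison: reactants and products are those optimised at B3LYP-D3(BJ)/def2-SVP for both levels.

At B3LYP-D3(BJ)/def2-SVP the reaction energy of the trifluoroacetyl member is -47.6 kcal/mol and that of the methoxymethyl member -45.3 kcal/mol: a difference of 2.3 kcal/mol, and the trifluoroacetyl member lies lower.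

For the reaction energy at B3LYP-D3(BJ)/def2-TZVP the calculation returns -44.2 kcal/mol for the trifluoroacetyl member and -41.7 kcal/mol for the methoxymethyl member: a difference of 2.5 kcal/mol, and the trifluoroacetyl member lies lower.

Run the methoxymethyl member's reaction forwards and the trifluoroacetyl member's backwards, on paper: the energy of that exchange is the methoxymethyl member's reaction energy less the trifluoroacetyl member's.

Putting B3LYP-D3(BJ)/def2-TZVP in place of B3LYP-D3(BJ)/def2-SVP shifts the trifluoroacetyl member's reaction energy by +3.4 kcal/mol and the methoxymethyl member's by +3.6 kcal/mol; the difference reads +2.3 kcal/mol at B3LYP-D3(BJ)/def2-SVP and +2.5 kcal/mol at B3LYP-D3(BJ)/def2-TZVP and so changes by 0.2 kcal/mol.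

Within the class (1,131 counted pairs from 621 reactions), by size, reaction energies shift by 3.6 kcal/mol in the median and differences change by 0.5 kcal/mol; eight in ten differences change by no more than 1.1 kcal/mol; of 879 pairs with a lower member at B3LYP-D3(BJ)/def2-SVP, that member is still the lower at B3LYP-D3(BJ)/def2-TZVP in 820, the other one in none, and the call is too close in 59; this pair is part of that count.

In the case of one more pair from this class, take the difference as it stands at B3LYP-D3(BJ)/def2-SVP and use that value at B3LYP-D3(BJ)/def2-TZVP: eight pairs out of ten stay within 1.1 kcal/mol; in 820 of the 879 ranked pairs the lower member stays the same; for a single reaction energy the median shift is 3.6 kcal/mol, two times the difference's 0.5 kcal/mol or more; the counts compare one setting with the other and give no verdict on either level.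

Carried over unchanged, this pair's difference would be off by 0.2 kcal/mol, within the 1.1 kcal/mol allowed; at B3LYP-D3(BJ)/def2-SVP as at B3LYP-D3(BJ)/def2-TZVP, the lower reaction energy belongs to the trifluoroacetyl member.

How often such an estimate holds was counted on some computed cases of the class; for further cases it may hold less often.

The reaction energies are better taken from ωB97M-V/def2-TZVP, which on the same geometries gives -55.3 kcal/mol for the trifluoroacetyl member and -52.7 kcal/mol for the methoxymethyl member.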